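All that the forecaster could see was the drawn reaction, the bonds that change, the level and the medium, and it could see no number from the calculation. The step as drawn is `CC[N:4](/[CH:5]=[N:2]/COC(C)=O)[C:3](C)=O>>CC/[N:4]=[CH:5]/[N:2](COC(C)=O)[C:3](C)=O`. The step drawn here, read from left to right, is a 1,3-shift of an acyl group between the two nitrogens of an amidine.

On the left, the acetyl carbon C3 is bonded to N4, which also carries the ethyl group. N4 is joined to C5 by a single bond, and C5 is joined to N2 by a double bond. N2 carries a methylene group that leads on to the ester group. On the right, C3 is bonded to N2, and the ethyl-bearing N4 is doubly bonded to C5. So the C3-N4 bond breaks, the C3-N2 bond forms, N4-C5 rises to a double bond and C5-N2 drops to a single bond.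

The forecaster pictured the acetyl carbon moving across a cyclic arrangement of N4, C5, N2 and C3, and it expected C3 to be roughly tetrahedral at the top with both nitrogen contacts partly made. It reasoned that the amidine unit would have to bend for N2 to reach C3, and it judged that the barrier would lie above a simple rotation or proton transfer and below a homolysis. It expected the cyclic geometry to enforce near symmetry, and it judged that the transition state would be central. The forecaster expected the forming C3-N2 bond to be a bit longer than the breaking C3-N4 bond, and it expected both to be typical of partly made carbon-nitrogen bonds in acyl transfers.

Now to what the calculation holds. Unless something else is named, an energy here is an electronic energy at ωB97M-V/def2-TZVP on geometries from B3LYP-D3(BJ)/def2-SVP in the gas phase and a barrier is counted from the minimum at the reactant end of the path. The transition state has a single imaginary frequency of 312i cm-1. Next comes the height of the climb. With the saddle point and the minima on both sides kept as optimised at B3LYP-D3(BJ)/def2-SVP, the barrier in electronic energy above the minimum at the reactant end of the path in the gas phase comes to 35.6 kcal/mol at B3LYP-D3(BJ)/def2-SVP, 38.8 kcal/mol at M06-2X/def2-TZVP, 34.5 kcal/mol at PBE0-D3(BJ)/def2-TZVP, 35.7 kcal/mol at ωB97X-D/def2-SVP and 36.8 kcal/mol at ωB97M-V/def2-TZVP. The blind forecast of 30.0 kcal/mol for the barrier in electronic energy above the minimum at the reactant end of the path at ωB97M-V/def2-TZVP//B3LYP-D3(BJ)/def2-SVP in the gas phase turned out 6.8 kcal/mol too low. For the step as a whole, the calculation returns a reaction energy of 0.7 kcal/mol at ωB97M-V/def2-TZVP//B3LYP-D3(BJ)/def2-SVP in the gas phase, in electronic energy, between the minima at the two ends of the path.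

Then the two bonds at the acetyl carbon. For the new bond, the optimised structures have C3-N2 at 1.42 Å at the product end of the path and C3-N2 at 1.76 Å at the transition state. The forecast of 1.93 Å for C3-N2 turned out 0.17 Å too long. For the bond on its way out, they have C3-N4 at 1.41 Å at the reactant end of the path and C3-N4 at 1.77 Å at the transition state. The forecast of 1.87 Å for C3-N4 turned out 0.10 Å too long, which counts as a hit.

How far have the bonds come at the top of the climb? Bond orders are Wiberg bond orders in the IAO basis and charges are IAO charges, at B3LYP-D3(BJ)/def2-SVP. The two bonds at the acetyl carbon stand at C3-N2 with a bond order of 0.56 at the transition state and C3-N4 with a bond order of 0.54. Inside the amidine unit, the calculation has N4-C5 with a bond order of 1.53 and C5-N2 with a bond order of 1.37. The charges on the two nitrogens come next. The path opens with a charge of -0.36 e on N2 at the reactant end of the path, and the transition state has a charge of -0.27 e on N2 at the transition state. For the other nitrogen, the same two points give a charge of -0.16 e on N4 at the reactant end of the path and a charge of -0.22 e on N4 at the transition state. C3-N2 has covered 51% of the way to its product bond order. C3-N4 has covered 50% of the way to its product bond order. The blind forecast that the transition state would be central holds: this is a central transition state.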